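Here is the step, and you start with the groups on its reacting atoms: `CC(=O)[N-:1][N+:9](C)=[CH2:5].CN(C)C(=O)[C:8]#[CH:3]>>CC(=O)[N:1]1[N:9](C)[CH2:5][CH:3]=[C:8]1C(=O)N(C)C`. As drawn, from left to right, this step is a 1,3-dipolar cycloaddition of an azomethine imine to an alkyne. On the left you have two molecules. What sits on N1? An acetyl group, and N1 carries the formal negative charge. Its neighbour N9 carries the formal positive charge, a methyl group and a double bond to C5, a methylene end with two hydrogens. The second molecule is an alkyne with the triple bond C3-C8. C3 is its terminal carbon and bears one hydrogen; C8 bears the carbonyl carbon of a dimethylamide group. On the right stands one neutral molecule with a five-membered ring. Which bonds are new? Two bonds form: C5-C3 joins the methylene end to the terminal alkyne carbon, and N1-C8 joins the acetylated nitrogen to the amide-bearing carbon. Which bonds are gone? None outright. C5-N9 drops to a single bond, and C3-C8, triple on the left, is a double bond in the ring. What sits at C8 on the right? It is bonded to N1, C3 and the amide carbon, and it has no hydrogen. Reaction energies are differences between the separate, relaxed molecules of the two sides; both levels are run on one set of geometries, from B3LYP-D3(BJ)/def2-SVP; the energies are electronic, in the gas phase. For this step the calculation gives a reaction energy of -65.5 kcal/mol at B3LYP-D3(BJ)/def2-SVP and of -64.9 kcal/mol at ωB97M-V/def2-TZVP: a shift of +0.6 kcal/mol. In this class, with 137 steps counted, the median shift is +1.7 kcal/mol and eight of ten fall between +0.7 kcal/mol and +2.8 kcal/mol; this step is among those counted and lies under that span. For a further step in this class, the estimate of the reaction energy at ωB97M-V/def2-TZVP is the value at B3LYP-D3(BJ)/def2-SVP plus 1.7 kcal/mol, with a margin of 1.1 kcal/mol, as far as that span reaches from the median; the margin tells how well the one level can stand in for the other in this class, not how accurate either is. Applied to this step, the rule turns -65.5 kcal/mol into -63.8 kcal/mol (plus 1.7 kcal/mol), where ωB97M-V/def2-TZVP gives -64.9 kcal/mol, 1.1 kcal/mol away, inside the margin; a step beyond the span's end nearer the median can still lie inside the margin, which is the span's longer side.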